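Name the bonds to be made and broken by their atom labels, and start from this drawing: `C/[N+:1]([CH2-:9])=[CH:8]\[C:4](C)=O.COCC[C:6]#[CH:3]>>COCC[C:6]1=[CH:3][C@H:8]([C:4](C)=O)[N:1](C)[CH2:9]1`. As drawn, from left to right, this step is a 1,3-dipolar cycloaddition of an azomethine ylide to an alkyne. Which bonds are made? C8-C3 forms, and C9-C6 forms. Is any bond broken outright? The drawing marks none: every pair of atoms joined on the left is still joined on the right. C3-C6 is a triple bond on the left and a double bond on the right. What does the ylide bring? N1 bears the positive charge and a methyl group, and it is bonded to two carbons: C9, a methylene end with the negative charge, and C8, joined to N1 by a double bond. C8 carries one hydrogen and an acetyl group, attached through its carbonyl carbon C4. And the alkyne? It is terminal: C3 carries one hydrogen, and C6 carries a methoxyethyl chain. In the product, N1, C9, C6, C3 and C8 make a five-membered ring. N1 is neutral there and joined to C8 by a single bond, and C8 is a stereocentre, drawn as one configuration. Each barrier stands above the separated molecules; no structure was relaxed in a solvent model: each such model acts on the gas-phase geometries as they are; all barriers rest on electronic energies from B3LYP-D3(BJ)/def2-SVP. The barrier of this step is 4.6 kcal/mol in the gas phase, 7.1 kcal/mol in a conductor-like polarizable continuum model of acetonitrile; the shift with the change of medium is +2.5 kcal/mol. In the class as counted, 208 steps, the same change of medium shifts the barrier by +2.6 kcal/mol in the median, and by +1.9 kcal/mol to +3.3 kcal/mol in eight of ten; this step is one of the counted; it lies within that span. As for a further step of this class, the class's rule gives that step's barrier in the conductor-like model of acetonitrile as the one in the gas phase plus 2.6 kcal/mol; the margin on that is 0.7 kcal/mol, the farthest that the span runs from its median; the margin is as wide as the shift scatters in the class and says nothing of a model's accuracy. Worked through for this step, 4.6 kcal/mol plus 2.6 kcal/mol equals 7.2 kcal/mol, and the calculation in the conductor-like model of acetonitrile has 7.1 kcal/mol; the gap, 0.1 kcal/mol, lies inside the margin; had nothing been added, 2.5 kcal/mol would lie between the two.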